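What the forecaster could see were the structures, the bonds that change, the level and the medium; what it could not see was any number of the calculation. The reaction as drawn is `[CH:8]#[CH:5].C[CH:1](O)[CH:6](C)C>>[CH2:5]=[CH2:8].C[C:1](O)=[C:6](C)C`. Partner A is `C[CH:6](C)[CH:1](C)O`, which bears C1, H6, C6 and H1, and partner B is `[CH:8]#[CH:5]`, which bears C5 and C8. In the labelled drawing, C1 carries the hydroxyl group, one methyl group and H1, while C6 carries two methyl groups and H6. C5 and C8 are the two carbons of the triple bond. H1 moves from C1 to C5 and H6 moves from C6 to C8: C5-H1 forms, C8-H6 forms, C1-H1 breaks and C6-H6 breaks. C1-C6 rises to a double bond, and C5-C8, drawn triple on the left, is drawn double on the right. The reacting atoms form a ring of six atoms: C1, C6, H6, C8, C5 and H1.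

The forecaster judged both departing hydrogens to be well placed to leave. It reasoned that H1 sat on a carbon bearing oxygen, which would weaken its carbon-hydrogen bond, and that H6 sat on a tertiary carbon with a relatively weak bond. The forecaster reasoned that an unactivated alkyne would still resist, because both carbon-hydrogen bonds would have to be stretched in one geometry and the alkyne would have to bend. The barrier should lie slightly below that of a purely hydrocarbon analogue, owing to the oxygen and the alkyl substitution. The forecaster expected the forming bonds to be stretched beyond their final value and the breaking bonds to be stretched less. It thought that H1 had hydridic character, and it inferred that the C5-H1 distance should be a little shorter than the C8-H6 distance. The forecaster concluded that the transition state should be central.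

The energies come next. The level is ωB97M-V/def2-TZVP//B3LYP-D3(BJ)/def2-SVP in the gas phase and the energies are given in electronic energy, unless something else is named; a barrier is counted from the separated molecules. Between the two sides of the step, the calculation places a reaction energy of -19.2 kcal/mol in electronic energy between the separate, relaxed molecules of the two sides at ωB97M-V/def2-TZVP//B3LYP-D3(BJ)/def2-SVP in the gas phase. The climb to the saddle point is the quantity of chief interest in this case. On the geometries optimised at B3LYP-D3(BJ)/def2-SVP, the saddle point's and those of the minima on both sides, the barrier in electronic energy above the separated molecules in the gas phase comes to 36.8 kcal/mol at B3LYP-D3(BJ)/def2-SVP, 47.9 kcal/mol at M06-2X/def2-TZVP and 47.3 kcal/mol at ωB97M-V/def2-TZVP. The blind forecast of 39.0 kcal/mol for the barrier in electronic energy above the separated molecules at ωB97M-V/def2-TZVP//B3LYP-D3(BJ)/def2-SVP in the gas phase came out 8.3 kcal/mol too low.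

The climb can be split between the two partners and the contact they make. The 37.5 kcal/mol of electronic energy to distort partner A, the 19.8 kcal/mol of electronic energy to distort partner B and the electronic interaction energy of -20.5 kcal/mol between them add up to the barrier of 36.8 kcal/mol in electronic energy above the separated molecules at B3LYP-D3(BJ)/def2-SVP in the gas phase. Set side by side, the electronic distortion energy of partner A at B3LYP-D3(BJ)/def2-SVP in the gas phase, 37.5 kcal/mol, is larger than that of partner B, 19.8 kcal/mol. Turning to the frontier orbitals of the two molecules, the gap from the HOMO of partner B to the LUMO of partner A at B3LYP-D3(BJ)/def2-SVP, 9.1 eV, is larger than the gap from the HOMO of partner A to the LUMO of partner B at B3LYP-D3(BJ)/def2-SVP, 8.2 eV.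

The geometry of the saddle point can now be read bond by bond, beginning with the hydrogen that arrives at C5. The optimised structure has a C5-H1 distance of 1.35 Å at the transition state, on the way to a C5-H1 distance of 1.09 Å at the product end of the path. The blind forecast of 1.52 Å for C5-H1 at the transition state came out 0.17 Å too long. The second new bond, at C8, stands at a C8-H6 distance of 1.53 Å, and its end value is a C8-H6 distance of 1.09 Å at the product end of the path. The blind forecast of 1.60 Å for C8-H6 at the transition state came out 0.07 Å too long, which counts as a hit.

On the side of the alcohol, the two bonds that are given up begin with a C1-H1 distance of 1.11 Å at the reactant end of the path and a C6-H6 distance of 1.11 Å. In the optimised saddle point, C6-H6 at the transition state, 1.26 Å, is shorter than C1-H1, 1.36 Å.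

Lengths alone leave open how the electrons have been shared out among these bonds. By bond order is meant the Wiberg bond order in the IAO basis, by charge the IAO charge, at B3LYP-D3(BJ)/def2-SVP. Across the ring, partner A has given up 0.19 e of charge at the transition state and partner B has taken up 0.19 e of charge at the transition state. For the two bonds under construction, the bond order of C5-H1 at the transition state, 0.46, is larger than that of C8-H6, 0.33. For the two under dissolution, the bond order of C1-H1 at the transition state, 0.46, is smaller than that of C6-H6, 0.60. The carbon framework of the ring shows a C1-C6 bond order of 1.16 at the transition state and a C5-C8 bond order of 2.39.

Expressed as progress, C5-H1 has made 49% of its change in bond order and C8-H6 has made 34% of its change in bond order. On the alcohol side, C1-H1 has made 50% of its change in bond order and C6-H6 has made 36% of its change in bond order. For the one hydrogen H6, C6-H6 and C8-H6 are about equally far along at the transition state. Over the whole ring, the four forming and breaking bonds have made 42% of their change in bond order on average at the transition state. The blind forecast that the transition state would be central holds: the saddle point is central.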